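Start with the drawing, and look at the groups that sit on or next to its reacting atoms: `O=[C:8]([N:5]=[N+:4]=[N-:7])[c:2]1ccccc1C(F)F>>[N:7]#[N:4].O=[C:8]=[N:5][c:2]1ccccc1C(F)F`. As drawn, from left to right, this step is a Curtius rearrangement. What do you have on the left? One molecule, `[N-:7]=[N+:4]=[N:5][C:8](=O)[c:2]1ccccc1C(F)F`, an acyl azide: ring carbon C2 carries the carbonyl carbon C8, and C8 carries the azide chain through N5. In that chain, N4 bears the formal positive charge and N7 the formal negative charge. The ring carbon next to C2 bears a difluoromethyl group, and the oxygen on C8 is a carbonyl oxygen. What do you have on the right? Two molecules. One is dinitrogen, `[N:7]#[N:4]`, made of N4 and N7. The other is the isocyanate `O=[C:8]=[N:5][c:2]1ccccc1C(F)F`, in which N5 is bonded to the ring at C2 and C8 is the central carbon of the isocyanate group. Which bond is new? C2-N5 forms. Which bonds are gone? C2-C8 breaks, and N5-N4 breaks. What happens to the bonds that stay? C8-N5 rises to a double bond, and N4-N7 rises to a triple bond. Both molecules on the right are drawn with no formal charges. Energies, geometries and harmonic frequencies alike come from B3LYP-D3(BJ)/def2-SVP, gas phase; a reaction energy here is the product side's energy less the reactant side's, taken between the separate, relaxed molecules of the two sides; in this class one molecule becomes two; each species counts as an ideal gas at 1 atm, 298.15 K. This step's reaction energy is -46.2 kcal/mol in electronic energy and -59.0 kcal/mol in free energy: a correction of -12.8 kcal/mol. The entropy term alone comes to -11.0 kcal/mol: two molecules move and turn freely where one did, and what was vibration is now free motion; the remaining -1.8 kcal/mol of the correction comes from zero-point energy and thermal enthalpy. Class aside, over 8,144 computed steps in which one molecule becomes two, none larger than 24 non-hydrogen atoms, -15.1 kcal/mol is the median correction, and from -17.1 kcal/mol to -13.3 kcal/mol lie four in five; so a step of no known class is estimated by its electronic reaction energy less 15.1 kcal/mol, with 2.0 kcal/mol as the margin. The margin is too narrow for some kinds of splitting, though, which take off about 18 kcal/mol. For the 224 steps counted in this class alone the correction has a median of -12.7 kcal/mol and spans -13.3 kcal/mol to -12.0 kcal/mol in four cases of five; this step lies inside that range. The reaction energy in free energy of a further step of this class is estimated by its electronic reaction energy less 12.7 kcal/mol, the margin being 0.7 kcal/mol, as far as that range reaches from the median; neither margin says how accurate a reaction energy is at this level: each measures the spread of the correction. The coarser rule, worked on this step, gives -61.3 kcal/mol where the calculation has -59.0 kcal/mol: 2.3 kcal/mol apart, outside the coarser rule's margin of 2.0 kcal/mol. With the class's median instead, -46.2 kcal/mol less 12.7 kcal/mol makes -58.9 kcal/mol, 0.1 kcal/mol away from the computed -59.0 kcal/mol, inside the class's margin of 0.7 kcal/mol; of the two the class's rule lands nearer. B3LYP-D3(BJ)/def2-SVP puts this step's electronic reaction energy too high: on the same geometries ωB97M-V/def2-TZVP gives -54.9 kcal/mol.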